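Let us write the step across the top of the board: `C[C:2](=[CH2:5])[C:7](F)=[CH2:6].Fc1cc(F)cc(C[CH:4]=[O:8])c1>>C[C:2]1=[C:7](F)[CH2:6][O:8][C@@H:4](Cc2cc(F)cc(F)c2)[CH2:5]1`. The forecaster thought of a single concerted event with an uneven pair of new bonds. The step drawn here, read from left to right, is a hetero-Diels-Alder reaction of a diene with a heterodienophile. Partner A is `[CH2:5]=[C:2](C)[C:7](=[CH2:6])F`, which bears C2, C5, C6 and C7, and partner B is `[O:8]=[CH:4]Cc1cc(F)cc(F)c1`, which bears C4 and O8.

We read the drawing slowly. C5 and C6 are the two methylene ends of partner A, C2 carries the methyl group and C7 carries the fluorine. In partner B, C4 is the carbonyl carbon and O8 is its oxygen, and a methylene links C4 to a benzene ring with two fluorines. Two bonds form, C5-C4 and C6-O8. In the product the atoms C5, C2, C7, C6, O8 and C4 make up a six-membered ring, with C2-C7 as its double bond, and C5-C2, C7-C6 and C4-O8 drop to single bonds.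

What would somebody make of this with nothing but the structures in hand? The forecaster reasoned that C4 would be the electrophilic site. It argued, mistakenly, that attack from C5 would build positive charge on the carbonyl oxygen, where that charge would be best tolerated; such an attack in fact builds negative charge on the oxygen and leaves the positive charge on the diene. The forecaster concluded that the carbon-carbon bond would lead. It expected the carbon-oxygen bond to form later and to be much longer at the transition state.

Then comes the height of the pass. The forecaster assumed that the aldehyde would have no Lewis acid or strong withdrawing group to help it. It judged the arylmethyl group and the ring fluorines to be spectators. The forecaster reasoned that additions of this type would carry an enthalpic barrier, and it expected the entropy lost on joining two molecules to add to the free energy. Finally, the forecaster pictured one bond advanced and the other only beginning. It concluded that the transition state would be central in overall progress.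

Now we open the calculation and walk to the saddle point, taking the carbon-carbon contact to begin with. The optimised structure has a C5-C4 distance of 1.97 Å at the transition state. The forecast of 2.05 Å for C5-C4 turned out 0.08 Å too long, which counts as a hit. On the oxygen side of the ring we find a C6-O8 distance of 2.11 Å. The forecast of 2.55 Å for C6-O8 turned out 0.44 Å too long. For reference, the path ends with a C5-C4 distance of 1.53 Å at the product end of the path and a C6-O8 distance of 1.41 Å.

Lengths are one ruler, and we want a second one. Bond orders are Wiberg bond orders in the IAO basis and charges are IAO charges, at B3LYP-D3(BJ)/def2-SVP. The two new bonds stand at a C5-C4 bond order of 0.52 at the transition state and a C6-O8 bond order of 0.32. In the old framework of partner A we read a C2-C7 bond order of 1.33, a C5-C2 bond order of 1.36 and a C7-C6 bond order of 1.48. The carbonyl of partner B stands at a C4-O8 bond order of 1.42. How far has each new bond come? C5-C4 has made 52% of its change in bond order, and C6-O8 has made 32% of its change in bond order. Putting the pair on one scale, the two forming bonds have made 42% of their change in bond order on average. The blind forecast that the transition state would be central holds: the transition state is central.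

What about the frontier orbitals of the separated partners? The gap from the HOMO of partner B to the LUMO of partner A at B3LYP-D3(BJ)/def2-SVP, 6.0 eV, is larger than the gap from the HOMO of partner A to the LUMO of partner B at B3LYP-D3(BJ)/def2-SVP, 5.5 eV. And which way does charge travel at the saddle point? Partner A has given up 0.24 e of charge at the transition state, and partner B has taken up 0.24 e of charge at the transition state.

Let us put the energies on the board now. Energies are given in free energy (harmonic, 1 atm) at ωB97M-V/def2-TZVP//B3LYP-D3(BJ)/def2-SVP in the gas phase and a barrier is counted from the separated molecules, unless something else is named. We begin by pulling the saddle point apart into its two molecules. The electronic distortion energy of partner A at B3LYP-D3(BJ)/def2-SVP in the gas phase, 27.0 kcal/mol, is larger than that of partner B, 17.7 kcal/mol. Facing these two costs, the calculation has an electronic interaction energy of -27.2 kcal/mol between the two distorted partners at the transition state at B3LYP-D3(BJ)/def2-SVP in the gas phase. Between the two ends of the step stands a -7.9 kcal/mol reaction energy at ωB97M-V/def2-TZVP//B3LYP-D3(BJ)/def2-SVP in the gas phase, in free energy (harmonic, 1 atm), between the separate, relaxed molecules of the two sides. In electronic energy the step has a barrier of 17.6 kcal/mol at B3LYP-D3(BJ)/def2-SVP in the gas phase, in electronic energy, above the separated molecules. The climb we came for comes out as a barrier of 42.2 kcal/mol at ωB97M-V/def2-TZVP//B3LYP-D3(BJ)/def2-SVP in the gas phase, in free energy (harmonic, 1 atm), above the separated molecules. The blind forecast of 33.0 kcal/mol for the barrier in free energy (harmonic, 1 atm) above the separated molecules at ωB97M-V/def2-TZVP//B3LYP-D3(BJ)/def2-SVP in the gas phase turned out 9.2 kcal/mol too low.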